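Note to self on this one. The forecaster could see the drawn structures, the bonds that change, the level and the medium. It could see no number of the calculation. The reaction as drawn: `O=c1n(-c2cccc(C(C)=O)c2)c2c([c:5](ncn2)[Cl:4])[nH]1.C1CCC[NH:9]1>>c1c(-n2c3ncn[c:5](c3[nH]c2=O)[NH+:9]2CCCC2)cccc1C(=O)C.[Cl-:4]`. The step is an attack by a neutral amine on a chlorine-bearing heteroaryl carbon. C5 carries Cl4 in the substrate, and N9 is the ring nitrogen of the pyrrolidine. Two bonds change: C5-N9 forms and C5-Cl4 breaks. In the product N9 is bonded to C5 and bears a formal positive charge, and Cl4 stands alone as chloride.

The forecaster reasoned that the ring nitrogens near C5 should take up negative charge during attack. It thought the fused urea a mixed influence. It judged the carbon activated well but not to an extreme degree. The forecaster argued that charge separation would be the main cost. It pictured a transition state late enough for stretching of C5-Cl4 to have begun with C5-N9 substantially formed. The forecaster reasoned that the amine hydrogen on N9 and the neighbouring urea hydrogen should both lean toward the departing chlorine. It expected that help to lower the barrier noticeably. The forecaster reasoned that charge separation and an entropy cost should still weigh against that relief. It expected C5-N9 to be well formed but longer than a normal single bond. It expected C5-Cl4 to be clearly stretched beyond its normal length.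

Now the calculation. Behind both geometries and energies stands OrbMol v2, a neural network potential. Barriers start from the partners' complex, as gas-phase free energy (298 K and 1 atm, Grimme's treatment of low modes), if nothing else is said. GFN2-xTB gave both the charges and the Wiberg bond orders.

The step carries a 24.5 kcal/mol barrier. The blind forecast of 30.0 kcal/mol for the barrier was 5.5 kcal/mol too high. Across the step, the calculation shows a reaction energy of -15.9 kcal/mol from the first minimum to the last, with the products still together as an ion pair. The path started from a single starting conformer.

On to the two partners. The substrate has taken up charge at the transition state, and the pyrrolidine has given up charge at the saddle point.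

Now the bonds themselves. The optimised structure carries C5-N9 with a bond order of 0.56 at the transition state and C5-Cl4 with a bond order of 0.80.

Distances next. The new bond comes out with C5-N9 of length 1.75 Å at the transition state. The forecast of 1.72 Å for C5-N9 lay 0.03 Å too short.

On the chlorine side, the computed structures give C5-Cl4 of length 1.73 Å at the reactant end and a C5-Cl4 distance of 1.87 Å at the transition state. The forecast of 2.15 Å for C5-Cl4 came out 0.28 Å too long. The potential approximates ωB97M-V in def2-TZVPD. The energy of the saddle point was lowered by three tenths of a kcal/mol, a shift fitted to DFT on like steps.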